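Let us put the step on the board, `C[C:7]#[C:5][CH2:4][B:8]1OCCO1.FC(F)(F)[CH:3]=[O:6]>>C[C:7](=[C:5]=[CH2:4])[C@@H:3](C(F)(F)F)[O:6][B:8]1OCCO1`, and start with the bonds: C7-C3 forms, B8-O6 forms, and C4-B8 breaks. As drawn, from left to right, this step is a propargylboration of an aldehyde, in which the far end of the triple bond takes the carbonyl carbon over a ring of six. Partner A is `C[C:7]#[C:5][CH2:4][B:8]1OCCO1`, which bears C4, C5, C7 and B8, and partner B is `[O:6]=[CH:3]C(F)(F)F`, which bears C3 and O6.

We read the neighbours off the drawing. C7 carries a methyl group and is triply bonded to C5, and C5 is joined to the methylene carbon C4. C4 carries B8, which sits in a five-membered ring with two oxygens and two carbons. C3 carries a hydrogen and the trifluoromethyl group, and it is doubly bonded to O6. The drawn structures change around these bonds too: C7-C5 is triple on the left and double on the right, C5-C4 rises to a double bond, and O6-C3 drops to a single bond. Going round the board, we count C3, O6, B8, C4, C5 and C7, the ring of six atoms at the transition state.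

Now our questions. How long are the three bonds at the saddle point? Which of them has come furthest? Which partner gives electrons to the other, and what does it cost to bend each partner into shape?

The optimised saddle point has lengths of 2.33 Å for C7-C3 and 1.58 Å for B8-O6 and 1.70 Å for C4-B8 at the transition state. For scale, we write down a C7-C3 distance of 1.52 Å at the product end of the path and a B8-O6 distance of 1.36 Å, and beside them a C4-B8 distance of 1.58 Å at the reactant end of the path.

Next we want bond orders. The bond orders are of Wiberg's kind, in the IAO basis and the charges are IAO charges, at B3LYP-D3(BJ)/def2-SVP. On that scale, C7-C3 has made 24% of its change in bond order at the transition state, and B8-O6 has made 56% of its change in bond order. For the bond that breaks, C4-B8 has made 24% of its change in bond order. At the transition state, B8-O6 is further along than C7-C3, and at the transition state, C4-B8 and C7-C3 are about equally far along. For the sequence at boron, along the path B8-O6 changes before C4-B8.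

Where does that leave the saddle point between the two ends? The transition state is early, and the path has a single stage. Which motion carries the system over it? We find a single imaginary frequency of 195i cm-1, and of the stretching of the three forming and breaking bonds in the imaginary mode, C7-C3 makes up 83%.

Which way do electrons go between the partners? Partner B has given up 0.04 e of charge at the transition state, and partner A has taken up 0.04 e of charge at the transition state.

We turn to energies. Here the level is ωB97M-V/def2-TZVP//B3LYP-D3(BJ)/def2-SVP in the gas phase, energies are told in electronic energy and a barrier is measured from the separated molecules, save where something else is named. Take the cost of bending the partners. In the computed structures, the electronic distortion energy of partner B at B3LYP-D3(BJ)/def2-SVP in the gas phase, 9.3 kcal/mol, is smaller than that of partner A, 30.8 kcal/mol. Beside these costs the calculation places an electronic interaction energy of -42.0 kcal/mol between the two distorted partners at the transition state at B3LYP-D3(BJ)/def2-SVP in the gas phase.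

How high is the barrier? In the calculation, level after level on the same structures (the saddle point and the minima on both sides, from B3LYP-D3(BJ)/def2-SVP), the barrier in electronic energy above the separated molecules in the gas phase reads 6.4 kcal/mol at B3LYP/6-31G(d), 2.1 kcal/mol at ωB97X-D/def2-SVP and 3.9 kcal/mol at ωB97M-V/def2-TZVP.

And where does the step end? The calculation puts it at a -48.6 kcal/mol reaction energy in electronic energy between the separate, relaxed molecules of the two sides at ωB97M-V/def2-TZVP//B3LYP-D3(BJ)/def2-SVP in the gas phase.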